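What barrier and what reaction energy does the step from `CCC(=O)/[CH:1]=[CH:7]/[CH2:4][N+:8](C)(C)[O-:9]` to `C=C[C@H](ON(C)C)C(=O)CC` have at each of six levels of theory?

C1-O9 forms and C4-N8 breaks. C7-C4 rises to a double bond, and C1-C7 drops to a single bond. The reactant, `CCC(=O)/[CH:1]=[CH:7]/[CH2:4][N+:8](C)(C)[O-:9]`, has O9 bonded to N8, with a negative formal charge on O9 and a positive one on N8, which also carries two methyl groups. C1 stands next to the ketone carbonyl, and C4 is the methylene carbon on N8. In the product, `CCC(=O)[C@H:1]([CH:7]=[CH2:4])[O:9][N:8](C)C`, O9 is bonded to C1 and to N8, the formal charges are gone, and C1 is a stereocentre.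

The transition state of this step has the ketone carbonyl s-cis to the reacting C1-C7 double bond. It and the minima on both sides were optimised at B3LYP-D3(BJ)/def2-SVP in the gas phase, and each further level here is a single point on those structures. Three questions are open. How high is the barrier at each level? What reaction energy goes with it? What is the shift against the geometry's own level?

Barriers are counted from the reactant at its lowest located minimum; unless something else is named they are given in electronic energy, in the gas phase, at B3LYP-D3(BJ)/def2-SVP. The calculation assigns the step a barrier of 7.9 kcal/mol in electronic energy above the reactant at its lowest located minimum at B3LYP-D3(BJ)/def2-SVP in the gas phase. Beside it stands a reaction energy of -12.7 kcal/mol in electronic energy between the separate, relaxed molecules of the two sides at B3LYP-D3(BJ)/def2-SVP in the gas phase.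

The basis set changes next. The step now carries a barrier of 10.7 kcal/mol in electronic energy above the reactant at its lowest located minimum at B3LYP-D3(BJ)/def2-TZVP//B3LYP-D3(BJ)/def2-SVP in the gas phase. Its two sides are separated by a reaction energy of -8.7 kcal/mol in electronic energy between the separate, relaxed molecules of the two sides at B3LYP-D3(BJ)/def2-TZVP//B3LYP-D3(BJ)/def2-SVP in the gas phase. Going from B3LYP-D3(BJ)/def2-SVP to B3LYP-D3(BJ)/def2-TZVP//B3LYP-D3(BJ)/def2-SVP, in electronic energy in the gas phase, raises the barrier, counted from the reactant at its lowest located minimum, by 2.8 kcal/mol.

A second functional enters, on that same basis set. Here the step has a barrier of 14.2 kcal/mol in electronic energy above the reactant at its lowest located minimum at PBE0-D3(BJ)/def2-TZVP//B3LYP-D3(BJ)/def2-SVP in the gas phase. With it comes a reaction energy of -8.4 kcal/mol in electronic energy between the separate, relaxed molecules of the two sides at PBE0-D3(BJ)/def2-TZVP//B3LYP-D3(BJ)/def2-SVP in the gas phase. Going from B3LYP-D3(BJ)/def2-SVP to PBE0-D3(BJ)/def2-TZVP//B3LYP-D3(BJ)/def2-SVP, in electronic energy in the gas phase, raises the barrier, counted from the reactant at its lowest located minimum, by 6.3 kcal/mol.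

The remaining three levels share a third functional and differ in basis set, and the first of them keeps the basis set of the geometry. The calculation yields a barrier of 14.8 kcal/mol in electronic energy above the reactant at its lowest located minimum at ωB97X-D/def2-SVP//B3LYP-D3(BJ)/def2-SVP in the gas phase. Next to it stands a reaction energy of -14.1 kcal/mol in electronic energy between the separate, relaxed molecules of the two sides at ωB97X-D/def2-SVP//B3LYP-D3(BJ)/def2-SVP in the gas phase. Going from B3LYP-D3(BJ)/def2-SVP to ωB97X-D/def2-SVP//B3LYP-D3(BJ)/def2-SVP, in electronic energy in the gas phase, raises the barrier, counted from the reactant at its lowest located minimum, by 6.9 kcal/mol.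

The second of these three has the basis set already met twice above. For the step it yields a barrier of 18.0 kcal/mol in electronic energy above the reactant at its lowest located minimum at ωB97X-D/def2-TZVP//B3LYP-D3(BJ)/def2-SVP in the gas phase. The two sides show a reaction energy of -9.8 kcal/mol in electronic energy between the separate, relaxed molecules of the two sides at ωB97X-D/def2-TZVP//B3LYP-D3(BJ)/def2-SVP in the gas phase. Going from B3LYP-D3(BJ)/def2-SVP to ωB97X-D/def2-TZVP//B3LYP-D3(BJ)/def2-SVP, in electronic energy in the gas phase, raises the barrier, counted from the reactant at its lowest located minimum, by 10.2 kcal/mol.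

The third brings a basis set of another family. The step here has a barrier of 18.1 kcal/mol in electronic energy above the reactant at its lowest located minimum at ωB97X-D/6-311+G(d,p)//B3LYP-D3(BJ)/def2-SVP in the gas phase. Its two sides show a reaction energy of -9.1 kcal/mol in electronic energy between the separate, relaxed molecules of the two sides at ωB97X-D/6-311+G(d,p)//B3LYP-D3(BJ)/def2-SVP in the gas phase. Going from B3LYP-D3(BJ)/def2-SVP to ωB97X-D/6-311+G(d,p)//B3LYP-D3(BJ)/def2-SVP, in electronic energy in the gas phase, raises the barrier, counted from the reactant at its lowest located minimum, by 10.2 kcal/mol.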